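Start with what sits around the reacting atoms. In `CC(C)/[CH:7]=[S+:3]/[O-:9]` the carbon C7 carries an isopropyl group and one hydrogen, and it is doubly bonded to S3, which bears a formal positive charge. S3 also holds O9, which bears a formal negative charge, so C7 and O9 stand at the two ends of the chain C7, S3, O9. In `[CH:1]#[C:6]c1cccc(C#N)c1` the triple bond joins two different carbons. C6 carries an aryl ring with a cyano group in the meta position, and C1 carries a single hydrogen.

What can these two molecules make? C7 and O9 each take a bond to an alkyne carbon, so a ring of five atoms closes: C7, S3, O9 and the two alkyne carbons. The fork lies in which alkyne carbon goes to which end. On the substituted carbon at oxygen path, C7-C1 forms and O9-C6 forms, and the aryl ring ends up on the ring carbon bonded to O9: `CC(C)/[CH:7]=[S+:3]/[O-:9].N#Cc1cccc([C:6]#[CH:1])c1>>CC(C)[C@H:7]1[S:3][O:9][C:6](c2cccc(C#N)c2)=[CH:1]1`. On the substituted carbon at carbon path, C7-C6 forms and O9-C1 forms, and the aryl ring ends up on the ring carbon bonded to C7: `CC(C)/[CH:7]=[S+:3]/[O-:9].N#Cc1cccc([C:6]#[CH:1])c1>>CC(C)[C@H:7]1[S:3][O:9][CH:1]=[C:6]1c1cccc(C#N)c1`. On both paths C7-S3 drops to a single bond, and the triple bond between C1 and C6 becomes a double bond.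

Which way should the alkyne turn? The forecaster reasoned that O9 should be the nucleophilic end and that C7 should be the electrophilic end. The forecaster expected conjugation with the aryl ring to push the occupied pi density of the alkyne toward C1. It reasoned that the strongest orbital match should pair C7 with C1, and that O9 should close onto C6, where the aryl ring would stabilise developing positive character. It thought that the meta cyano group would make the alkyne a slightly better acceptor toward the oxygen end, and, mistakenly, that this would again favour O9 bonding to C6; an electron-withdrawing ring makes the far carbon, C1, the electrophilic end of the alkyne. The forecaster reasoned that the other path would build the isopropyl and aryl groups onto adjacent ring carbons, while the oxygen end should tolerate the aryl group. The forecaster expected that the path with the substituted carbon at oxygen would have the lower barrier.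

Unless something else is named, an energy here is an electronic energy at ωB97M-V/def2-TZVP on geometries from B3LYP-D3(BJ)/def2-SVP in the gas phase, and a barrier is counted from the separated molecules. As to the two barriers, the blind forecast that the substituted carbon at oxygen path would have the lower barrier does not hold: the barrier in electronic energy above the separated molecules at ωB97M-V/def2-TZVP//B3LYP-D3(BJ)/def2-SVP in the gas phase on the substituted carbon at carbon path, 20.7 kcal/mol, and that on the substituted carbon at oxygen path, 20.4 kcal/mol, are about the same.

What do the two saddle points look like? On each path the reacting atoms form a ring of five atoms at the transition state. The charges are IAO charges and the bond orders are of Wiberg's kind, in the IAO basis, at B3LYP-D3(BJ)/def2-SVP. Take the path that joins C7 to C1. The calculation finds C7-C1 at 2.07 Å and O9-C6 at 2.50 Å at the transition state of the substituted carbon at oxygen path, and C7-C1 is further along than O9-C6 at the transition state of the substituted carbon at oxygen path. Now the path that joins C7 to C6. The optimised structure has C7-C6 at 2.40 Å and O9-C1 at 1.93 Å at the transition state of the substituted carbon at carbon path. For the position of the saddle points along the reaction, the transition state is early in both paths.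

How far apart do the two paths stand in energy? Put against each other, the barrier in electronic energy above the separated molecules at ωB97M-V/def2-TZVP//B3LYP-D3(BJ)/def2-SVP in the gas phase of the substituted carbon at oxygen path and that of the substituted carbon at carbon path lie 0.3 kcal/mol apart, which counts as about the same. For this pair, the substituted carbon at oxygen path and the substituted carbon at carbon path lie too close to name a winner.

What sets the two saddle points apart in their charges? Begin with the two ends of the chain. For C7, the charge on C7 at the transition state of the substituted carbon at carbon path, -0.26 e, and that at the transition state of the substituted carbon at oxygen path, -0.27 e, are about the same. For O9, the charge on O9 at the transition state of the substituted carbon at oxygen path, -0.74 e, is more negative than that at the transition state of the substituted carbon at carbon path, -0.65 e.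

The alkyne carbons come next. The path that bonds O9 to C6 carries C1 with a charge of -0.22 e at the transition state of the substituted carbon at oxygen path beside C6 with a charge of 0.03 e. The path that bonds O9 to C1 carries C6 with a charge of -0.11 e at the transition state of the substituted carbon at carbon path beside C1 with a charge of -0.09 e.

How do the two ring products, `CC(C)[C@@H]1C=C(c2cccc(C#N)c2)OS1` and `CC(C)[C@H]1SOC=C1c1cccc(C#N)c1`, stand in energy? The reaction energy in electronic energy between the separate, relaxed molecules of the two sides at ωB97M-V/def2-TZVP//B3LYP-D3(BJ)/def2-SVP in the gas phase on the substituted carbon at oxygen path, -54.7 kcal/mol, is lower than that on the substituted carbon at carbon path, -53.1 kcal/mol.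

One question remains: what do the two barriers come to on the method that supplied the geometries? The barrier in electronic energy above the separated molecules at B3LYP-D3(BJ)/def2-SVP in the gas phase on the substituted carbon at carbon path, 9.1 kcal/mol, and that on the substituted carbon at oxygen path, 9.3 kcal/mol, are about the same.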